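As drawn, `Cl[C:9]1=[CH:4][CH:6]=[CH:2]C1` carries a chlorine on C9, one end of its diene, and the other end, C2, bears hydrogen. A methylene carbon links C9 and C2 and closes a five-membered ring, with C4 and C6 standing between them on the other side. In `COC(=O)[CH:5]=[CH2:1]` the ester group sits on C5, and C1 is a methylene end.

Two bonds must form, and the ends of the diene can meet C1 and C5 in two ways. On the ortho paths C9 bonds to C5 and C2 bonds to C1, which joins the carbon bearing chlorine directly to the carbon bearing the ester. On the meta paths C9 bonds to C1 and C2 bonds to C5, so a methylene carbon stands between those two substituted carbons. In all four, C4-C6 rises to a double bond, and C9-C4, C6-C2 and C1-C5 drop to single bonds. Each regiochemistry comes in an endo and an exo form, and at each transition state the reacting atoms form a ring of six atoms. The exo meta path leads to `COC(=O)[C@H]1C[C@]2(Cl)C=C[C@H]1C2` and the endo meta path to `COC(=O)[C@@H]1C[C@]2(Cl)C=C[C@H]1C2`. The endo ortho path leads to `COC(=O)[C@@H]1C[C@@H]2C=C[C@@]1(Cl)C2` and the exo ortho path to `COC(=O)[C@@H]1C[C@H]2C=C[C@]1(Cl)C2`.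

From these structures one would expect the chlorine to act through the frontier orbitals. The forecaster reasoned that the chlorine would polarise the occupied orbital of the diene, enlarging its coefficient at C2 and shrinking it at C9. The empty orbital of the acrylate was expected to be largest at C1. The forecaster argued that the best match would pair C2 with C1 and C9 with C5, and that the ortho paths would gain from it. A penalty at C9 next to the ester-bearing C5 should narrow this preference and should leave it standing. The endo arrangement should gain a slightly smaller amount from contact between the carbonyl carbon of the ester and C4-C6. The forecaster expected that the barriers would rise in the order endo ortho, endo meta, exo ortho, exo meta.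

Unless something else is named, an energy here is an electronic energy at ωB97M-V/def2-TZVP on geometries from B3LYP-D3(BJ)/def2-SVP in the gas phase, and a barrier is counted from the separated molecules. The blind forecast that the barriers would rise in the order the endo ortho path, the endo meta path, the exo ortho path and the exo meta path stays open: the calculation does not settle it: in rising order of the barrier in electronic energy above the separated molecules at ωB97M-V/def2-TZVP//B3LYP-D3(BJ)/def2-SVP in the gas phase: the endo ortho path, 12.4 kcal/mol, and the endo meta path, 12.7 kcal/mol, and the exo ortho path, 12.9 kcal/mol, and the exo meta path, 13.2 kcal/mol, about the same.

The endo ortho path and the endo meta path lie too close to name a winner. The barrier in electronic energy above the separated molecules at ωB97M-V/def2-TZVP//B3LYP-D3(BJ)/def2-SVP in the gas phase of the endo meta path and that of the endo ortho path lie 0.3 kcal/mol apart, which counts as about the same. Over the whole series the calculation gives a range of 0.8 kcal/mol between the lowest and the highest value of the barrier in electronic energy above the separated molecules at ωB97M-V/def2-TZVP//B3LYP-D3(BJ)/def2-SVP in the gas phase in the series.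

In the calculation, the step as a whole has a reaction energy of -32.3 kcal/mol in electronic energy between the separate, relaxed molecules of the two sides at ωB97M-V/def2-TZVP//B3LYP-D3(BJ)/def2-SVP in the gas phase on the exo meta path. Beside it stands a reaction energy of -32.3 kcal/mol in electronic energy between the separate, relaxed molecules of the two sides at ωB97M-V/def2-TZVP//B3LYP-D3(BJ)/def2-SVP in the gas phase on the endo meta path. The ortho products come with a reaction energy of -31.0 kcal/mol in electronic energy between the separate, relaxed molecules of the two sides at ωB97M-V/def2-TZVP//B3LYP-D3(BJ)/def2-SVP in the gas phase on the endo ortho path. The last of the four is a reaction energy of -31.9 kcal/mol in electronic energy between the separate, relaxed molecules of the two sides at ωB97M-V/def2-TZVP//B3LYP-D3(BJ)/def2-SVP in the gas phase on the exo ortho path.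

What remains is the shape of each saddle point, and the two forming bonds carry that question. The bond orders are of Wiberg's kind, in the IAO basis, at B3LYP-D3(BJ)/def2-SVP. The transition state is early in all four paths.

In the ortho pair the question is C9-C5 against C2-C1. C9-C5 at the transition state of the endo ortho path, 2.42 Å, is longer than C2-C1, 2.07 Å, and at the transition state of the endo ortho path, C2-C1 is further along than C9-C5. The two forming bonds have made 37% of their change in bond order on average at the transition state of the endo ortho path. The exo ortho path makes the same two bonds. C2-C1 at the transition state of the exo ortho path, 2.07 Å, is shorter than C9-C5, 2.43 Å, and at the transition state of the exo ortho path, C9-C5 is less advanced than C2-C1. The two forming bonds have made 37% of their change in bond order on average at the transition state of the exo ortho path.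

The meta pair makes C9-C1 and C2-C5. C2-C5 at the transition state of the exo meta path, 2.35 Å, is longer than C9-C1, 2.12 Å. The two forming bonds have made 38% of their change in bond order on average at the transition state of the exo meta path. C9-C1 at the transition state of the endo meta path, 2.11 Å, is shorter than C2-C5, 2.35 Å. The two forming bonds have made 37% of their change in bond order on average at the transition state of the endo meta path.

The four saddle points can also be set side by side. In rising order of the synchronicity at the transition state: the endo ortho path, 0.74, and the exo ortho path, 0.75, about the same; the endo meta path, 0.83, and the exo meta path, 0.85, about the same.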